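`C=C[C:7]([CH:6]=[CH2:1])=[O:2].C1C[CH:3]=[CH:5]O1`

Let us draw the ring of atoms in which the bonds change: C1, C6, C7, O2 on one side, C5 and C3 on the other. At the saddle point these reacting atoms form a ring of six atoms, and the approach is exo. The four-atom piece comes out of `C=C[C:7]([CH:6]=[CH2:1])=[O:2]`, where C1 is a terminal methylene carbon, C6 its neighbour, C7 the carbonyl carbon and O2 the carbonyl oxygen. The second vinyl group on C7 stays as it is drawn and takes no part. The two-atom piece is the ring double bond of `C1C[CH:3]=[CH:5]O1`, with C5 bonded to the ring oxygen and C3 bonded to a ring methylene carbon.

Now we walk round the ring. C1-C3 forms, and O2-C5 forms, so two new bonds tie the partners to each other. C1-C6 drops to a single bond, C7-O2 drops to a single bond, C3-C5 drops to a single bond, and C6-C7 rises to a double bond. What we end with is `C=C[C:7]1=[CH:6][CH2:1][C@H:3]2CCO[C@H:5]2[O:2]1`, where a five-membered ring and a new six-membered ring share the C3-C5 edge, and C5 carries two oxygen atoms.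

The stationary points were all optimised at B3LYP-D3(BJ)/def2-SVP, and every other level we look at is a single point on those structures. Before any energy goes on the board, our convention: energies are given in electronic energy at B3LYP-D3(BJ)/def2-SVP in the gas phase, unless something else is named, and a barrier is counted from the separated molecules.

How high is the barrier at the level of the geometries? What do the other levels make of it? And how far does each of them stand from the first number?

At the geometries' own level the calculation finds a barrier in electronic energy above the separated molecules at B3LYP-D3(BJ)/def2-SVP in the gas phase that comes to 10.3 kcal/mol. With the same name but one term left off, we write down a barrier in electronic energy above the separated molecules at B3LYP/def2-SVP//B3LYP-D3(BJ)/def2-SVP in the gas phase that comes to 17.4 kcal/mol. Next in the column comes a barrier in electronic energy above the separated molecules at PBE0-D3(BJ)/def2-SVP//B3LYP-D3(BJ)/def2-SVP in the gas phase that comes to 8.7 kcal/mol. Then, with the other basis set, there is a barrier in electronic energy above the separated molecules at M06-2X/def2-TZVP//B3LYP-D3(BJ)/def2-SVP in the gas phase that comes to 17.0 kcal/mol. The column closes with a barrier in electronic energy above the separated molecules at ωB97M-V/def2-TZVP//B3LYP-D3(BJ)/def2-SVP in the gas phase that comes to 17.6 kcal/mol.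

The reaction energies get a column of their own. The computed value at the geometries' own level is a reaction energy in electronic energy between the separate, relaxed molecules of the two sides at B3LYP-D3(BJ)/def2-SVP in the gas phase that comes to -37.5 kcal/mol. Beside it we put a reaction energy in electronic energy between the separate, relaxed molecules of the two sides at B3LYP/def2-SVP//B3LYP-D3(BJ)/def2-SVP in the gas phase that comes to -30.4 kcal/mol. Below that stands a reaction energy in electronic energy between the separate, relaxed molecules of the two sides at PBE0-D3(BJ)/def2-SVP//B3LYP-D3(BJ)/def2-SVP in the gas phase that comes to -46.5 kcal/mol. We then have a reaction energy in electronic energy between the separate, relaxed molecules of the two sides at M06-2X/def2-TZVP//B3LYP-D3(BJ)/def2-SVP in the gas phase that comes to -37.7 kcal/mol, and finally a reaction energy in electronic energy between the separate, relaxed molecules of the two sides at ωB97M-V/def2-TZVP//B3LYP-D3(BJ)/def2-SVP in the gas phase that comes to -36.6 kcal/mol.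

Now the shifts in the barrier, in the same order of levels. In electronic energy in the gas phase, the change from B3LYP-D3(BJ)/def2-SVP to B3LYP/def2-SVP//B3LYP-D3(BJ)/def2-SVP raises the barrier, counted from the separated molecules, by 7.1 kcal/mol. In electronic energy in the gas phase, the change from B3LYP-D3(BJ)/def2-SVP to PBE0-D3(BJ)/def2-SVP//B3LYP-D3(BJ)/def2-SVP lowers the barrier, counted from the separated molecules, by 1.6 kcal/mol. In electronic energy in the gas phase, the change from B3LYP-D3(BJ)/def2-SVP to M06-2X/def2-TZVP//B3LYP-D3(BJ)/def2-SVP raises the barrier, counted from the separated molecules, by 6.8 kcal/mol. In electronic energy in the gas phase, the change from B3LYP-D3(BJ)/def2-SVP to ωB97M-V/def2-TZVP//B3LYP-D3(BJ)/def2-SVP raises the barrier, counted from the separated molecules, by 7.3 kcal/mol.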